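The bonds to make stand in the drawing, `[CH:7]#[N+:9][S-:4].C/[CH:6]=[N:1]/c1ccc([N+](=O)[O-])cc1>>C[C@@H:6]1[S:4][N:9]=[CH:7][N:1]1c1ccc([N+](=O)[O-])cc1`: C7-N1 and S4-C6 form. The drawing shows no bond broken outright; N1-C6 drops to a single bond, and C7-N9 is drawn triple on the left and double on the right. The step drawn here, read from left to right, is a 1,3-dipolar cycloaddition of a nitrile sulfide to an imine. Partner A is `[CH:7]#[N+:9][S-:4]`, which bears S4, C7 and N9, and partner B is `C/[CH:6]=[N:1]/c1ccc([N+](=O)[O-])cc1`, which bears N1 and C6.

What else sits at the reacting atoms? The nitrophenyl ring stands on N1, and a methyl group and a hydrogen stand on C6. The product holds a five-membered ring. It runs from S4 through N9, C7, N1 and C6 and back to S4. Three things are open: how the bonds change along the path, how far they have come at the saddle point, and how high the climb is.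

Does anything stand between the two ends? Along the path the bonds change in one stage. What, then, does the saddle point look like? The optimised structure has C7-N1 at 2.02 Å and S4-C6 at 2.81 Å at the transition state. The finished ring then stands with C7-N1 at 1.40 Å at the product end of the path and S4-C6 at 1.86 Å.

A length is one measure of a bond, and a second measure is needed. Charges are IAO charges and bond orders are Wiberg bond orders in the IAO basis, at B3LYP-D3(BJ)/def2-SVP. How far has each new bond come? C7-N1 has made 30% of its change in bond order at the transition state, and S4-C6 has made 23% of its change in bond order. Across the pair, the two forming bonds have made 27% of their change in bond order on average, with a synchronicity of 0.85 at the transition state. And the two bonds already present in the partners? The same structure has a C7-N9 bond order of 2.25 at the transition state and an N1-C6 bond order of 1.63. Where does this place the structure between the two ends? The saddle point is early.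

What does it cost to bend each partner into shape? Here energies are needed. Unless something else is named, an energy here is an electronic energy with zero-point energy at ωB97M-V/def2-TZVP on geometries from B3LYP-D3(BJ)/def2-SVP in the gas phase and a barrier is counted from the complex of the two partners. The electronic distortion energy of partner A at B3LYP-D3(BJ)/def2-SVP in the gas phase, 15.3 kcal/mol, is larger than that of partner B, 2.8 kcal/mol. Against that cost stands an electronic interaction energy of -18.5 kcal/mol between the two distorted partners at the transition state at B3LYP-D3(BJ)/def2-SVP in the gas phase.

Which pair of frontier orbitals lies closer? The gap from the HOMO of partner A to the LUMO of partner B at B3LYP-D3(BJ)/def2-SVP, 3.8 eV, is smaller than the gap from the HOMO of partner B to the LUMO of partner A at B3LYP-D3(BJ)/def2-SVP, 6.3 eV.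

How high is the climb itself? The calculation gives a barrier that comes to 12.3 kcal/mol in electronic energy with zero-point energy above the complex of the two partners at ωB97M-V/def2-TZVP//B3LYP-D3(BJ)/def2-SVP in the gas phase. And where does the step end? It closes with a -36.4 kcal/mol reaction energy in electronic energy with zero-point energy between the minima at the two ends of the path at ωB97M-V/def2-TZVP//B3LYP-D3(BJ)/def2-SVP in the gas phase.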